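On the drawing `C[CH:7]=[O:2].N[C:5]1([OH:9])C[CH2:1]1>>C[CH:7]([OH:2])[CH2:1]C[C:5](N)=[O:9]`, the bonds to make are C7-C1 and O2-H9, and the bonds to break are C1-C5 and O9-H9. Sorted by what happens to the bonds, this step stands with steps that start from two molecules, from a public data set, recomputed alike, in which likewise a carbon-carbon bond forms, a hydrogen-oxygen bond forms, a carbon-carbon bond breaks, a hydrogen-oxygen bond breaks, a carbon-oxygen single bond becomes a double bond and a carbon-oxygen double bond becomes a single bond. In the steps of one class the same bonds change and the same ones share an atom; the members have at most 10 non-hydrogen atoms. One molecule is acetaldehyde. Its carbonyl carbon C7 carries a methyl group and one hydrogen, and O2 is its carbonyl oxygen. The other molecule is a cyclopropanol with an amino group on the carbon that bears the hydroxyl group. That carbon is C5, and its hydroxyl group is O9 with H9 on it. C1 is a ring methylene, bonded to C5 and to the third ring carbon, an unlabelled methylene that is bonded to C5 as well. Breaking C1-C5 opens the three-membered ring. C7-O2 drops to a single bond, and C5-O9 rises to a double bond. At the saddle point, C7, C1, C5, O9, H9 and O2 form a ring of six atoms. The product is an open chain: C7-C1 is its new bond, joining the acetaldehyde carbon to the former ring methylene. C7 now bears a hydroxyl group, O2 with the former H9, and C5 is now the carbon of a primary amide, with O9 as its carbonyl oxygen. The geometries come from B3LYP-D3(BJ)/def2-SVP; the barriers, electronic energies in the gas phase, count from the separated molecules. +0.4 kcal/mol: by so much this step's barrier moves from M06-2X/def2-TZVP, 21.7 kcal/mol, to ωB97M-V/def2-TZVP, 22.1 kcal/mol. Its class, 119 steps computed alike, has a median of +1.4 kcal/mol for that change, with eight of ten from -0.2 kcal/mol to +2.2 kcal/mol: this step lies inside that span. A median move of +1.4 kcal/mol is less than the scatter around it: the allowance counts for more than the median; for a next step computed alike expect the barrier at ωB97M-V/def2-TZVP within 1.6 kcal/mol of its barrier at M06-2X/def2-TZVP plus the class's median: of the steps counted, eight of ten or more bear that out. Taken as it is, this step's barrier at M06-2X/def2-TZVP misses the one at ωB97M-V/def2-TZVP by 0.4 kcal/mol; with the median added it reads 23.1 kcal/mol and misses by 1.0 kcal/mol: within the allowance; here the barrier at M06-2X/def2-TZVP taken as it is lies nearer than the sum. This step belongs to the 119 steps counted.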